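`CC(C)(c1cccnc1)[C:1]#[CH:6].C[S:8][OH:2]`

Two bonds have to form, C1-H2 and C6-S8, and one has to break, O2-H2. The reaction as drawn is `CC(C)(c1cccnc1)[C:1]#[CH:6].C[S:8][OH:2]>>CC(C)(c1cccnc1)/[CH:1]=[CH:6]/[S@@:8](C)=[O:2]`.

The first partner is `[CH:6]#[C:1]C(C)(C)c1cccnc1`. Its triple bond runs between C1 and C6. C6 is the terminal carbon and carries a hydrogen of its own, while C1 is joined to a quaternary carbon that bears two methyl groups and a pyridine ring. The second partner is `C[S:8][OH:2]`, in which S8 carries a methyl group and O2, and O2 carries H2. On the right stands `C[S@@:8](=[O:2])/[CH:6]=[CH:1]/C(C)(C)c1cccnc1`: S8 carries the methyl group, O2 and C6, the former H2 is bonded to C1, and C1-C6 is drawn as a double bond, as is the former single bond O2-S8. Both new bonds end on the two carbons of the former triple bond, the former H2 on the internal carbon C1 and S8 on the terminal carbon C6. The atoms taking part are C1, C6, S8, O2 and H2.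

The step drawn here, read from left to right, is a syn addition of a sulfenic acid to an alkyne over five centres, giving the vinyl sulfoxide.

Energies are given in electronic energy at B3LYP-D3(BJ)/def2-SVP in the gas phase, unless something else is named, and a barrier is counted from the complex of the two partners. Bond orders are Wiberg bond orders in the IAO basis and charges are IAO charges. The atoms to watch are H2, which O2 has to give up to C1, and S8, which has to take up C6 as a new neighbour. Where do these atoms stand near the start of the stretch in which the bonds change? The point at 2% of the stretch of the path in which the bonds change has an electronic energy at B3LYP-D3(BJ)/def2-SVP in the gas phase of 9.3 kcal/mol above the complex of the two partners, with 1.95 Å for C1-H2 (bond order 0.06), 2.80 Å for C6-S8 (0.08), 0.99 Å for O2-H2 (0.80).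

Where, then, does the transition state lie? The transition state lies at 46% of the stretch of the path in which the bonds change, and judged by how far the bond changes have come, the transition state is early.

How high does the transition state stand? The calculation arrives at a barrier in electronic energy above the complex of the two partners at B3LYP-D3(BJ)/def2-SVP in the gas phase that comes to 19.0 kcal/mol. Beside it stands a barrier in electronic energy above the complex of the two partners at ωB97M-V/def2-TZVP//B3LYP-D3(BJ)/def2-SVP in the gas phase that comes to 21.3 kcal/mol.

Does H2 leave O2 and arrive at C1 one after the other, or do the two bonds change together? Along the path O2-H2 and C1-H2 change together. At the transition state, O2-H2 and C1-H2 are about equally far along. The path runs in one stage.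

Where does each of the bonds C1-H2, C6-S8 and O2-H2 reach the midpoint of its change? C1-H2 reaches half of its change at 48% of the stretch of the path in which the bonds change, C6-S8 reaches half of its change at 47% of that stretch, and O2-H2 reaches half of its change at 48% of that stretch.

What has become of H2 and S8 on the far side of the transition state? The point at 74% of the stretch of the path in which the bonds change has an electronic energy at B3LYP-D3(BJ)/def2-SVP in the gas phase of 1.2 kcal/mol above the complex of the two partners, with 1.11 Å for C1-H2 (bond order 0.81), 2.07 Å for C6-S8 (0.73), 1.71 Å for O2-H2 (0.10). From the point at 74% of that stretch the energy has 17.3 kcal/mol yet to fall to the minimum at the product end of the path. The step has a reaction energy of -16.1 kcal/mol in electronic energy between the minima at the two ends of the path at B3LYP-D3(BJ)/def2-SVP in the gas phase. A basis as small as def2-SVP describes oxidised sulfur poorly. On the same geometries the more reliable ωB97M-V/def2-TZVP gives this step a reaction energy of -24.6 kcal/mol.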